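The bonds to make and break stand in the labelled reaction `C[Si](C)(C)[C@@H:8]1[C:2](=O)[CH:7]=[C:9]1c1ccoc1>>C[Si](C)(C)/[CH:8]=[C:9](\c1ccoc1)[CH:7]=[C:2]=O`: C2-C8 breaks, and no two atoms that start unbonded become joined. As drawn, from left to right, this step is an electrocyclic ring opening of a cyclobutenone to a vinylketene. The reactant `C[Si](C)(C)[C@@H:8]1[C:2](=O)[CH:7]=[C:9]1c1ccoc1` holds a four-membered ring of C2, C7, C9 and C8. C2 is the ring's carbonyl carbon, and C7 and C9 share the ring's carbon-carbon double bond. C7 carries one hydrogen. C9 carries a furan ring, joined through a carbon that has one further carbon between it and the furan oxygen. C8 is a stereocentre with one hydrogen and a trimethylsilyl group. The product `C[Si](C)(C)/[CH:8]=[C:9](/[CH:7]=[C:2]=O)c1ccoc1` is an open chain running from C8 through C9 and C7 to C2. C2-C7 rises to a double bond, C9-C8 rises to a double bond, and C7-C9 drops to a single bond. C2 ends doubly bonded to both C7 and its oxygen. Across C9-C8, the trimethylsilyl group stands cis to the furan ring. Barriers are told in electronic energy, at B3LYP-D3(BJ)/def2-SVP; every structure stays as optimised in the gas phase; a solvent model changes the energy alone; barriers are heights above the reactant at its lowest located minimum. In the gas phase this step's barrier is 25.6 kcal/mol; in a conductor-like polarizable continuum model of toluene it is 26.6 kcal/mol, and the shift is +1.0 kcal/mol. Taking the 919 counted steps of the class together, this change of medium moves the barrier by +0.8 kcal/mol in the median; +0.3 kcal/mol to +1.1 kcal/mol covers eight of ten steps; this step, itself counted, lies within that span. Should a further step of the class come up, the barrier in the gas phase plus 0.8 kcal/mol serves as the estimate of the one in the conductor-like model of toluene; the margin on that is 0.5 kcal/mol, the farthest that the span runs from its median; that margin is on the change of medium alone; with 0.5 kcal/mol of margin on 0.8 kcal/mol, eight cases of ten share the sign of the shift, while its size runs from +0.3 kcal/mol to +1.1 kcal/mol. Carried out on this step, the rule gives 25.6 kcal/mol plus 0.8 kcal/mol, that is 26.4 kcal/mol; the barrier computed in the conductor-like model of toluene is 26.6 kcal/mol, so that 0.2 kcal/mol lies between the two, inside the margin; with nothing added the gap would be 1.0 kcal/mol.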